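`CC(C)C1(C)CC[C:9](=[O+:1][O-:4])[CH2:5]C1`

Start with C9 in the reactant. This ring carbon carries the carbonyl oxide: C9 is double-bonded to O1, which bears a formal plus charge, and O1 is bonded to O4, which bears a formal minus charge. Right next to C9 stands C5, a ring methylene, and H5 is one of its two hydrogens. The ring has six members. The ring carbon opposite C9 carries a methyl and an isopropyl group.

Here is the step as drawn: `CC(C)C1(C)CC[C:9](=[O+:1][O-:4])[CH2:5]C1>>CC(C)[C@]1(C)CC[C:9]([O:1][OH:4])=[CH:5]C1`.

As drawn, from left to right, this step is a 1,4-shift of a hydrogen from the syn alkyl group of a carbonyl oxide to its end oxygen.

What has to change? H5-O4 forms and H5-C5 breaks. In the drawing, C5-C9 rises to a double bond and C9-O1 drops to a single bond. The formal charges on O1 and O4 are gone in the product, where O4 carries the former H5.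

That leaves you some open questions. How long are the two bonds that H5 is involved in at the transition state? The ends of the path give you the yardsticks: H5-C5 measuring 1.11 Å at the reactant end of the path and H5-O4 measuring 0.97 Å at the product end of the path. The saddle point itself has 1.40 Å for H5-O4 and 1.33 Å for H5-C5 at the transition state.

Now you need a measure: by bond order is meant the Wiberg bond order in the IAO basis, by charge the IAO charge, at B3LYP-D3(BJ)/def2-SVP. How far has each bond come, then? H5-O4 has made 40% of its change in bond order at the transition state, and H5-C5 has made 44% of its change in bond order. Is one of them in front? H5-C5 and H5-O4 are about equally far along at the transition state. And where does the saddle point lie between reactant and product? On average the two forming and breaking bonds stand at 42% of their change in bond order at the transition state, and the saddle point is central.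

What about the two ring-side bonds of the drawing? The optimised saddle point has a bond order of 1.31 for C5-C9 at the transition state and a bond order of 1.31 for C9-O1. Does the path pause anywhere? Along the path the bonds change in one stage.

What does charge do on the atoms around the moving hydrogen? Take H5: the calculation has H5 with a charge of 0.16 e at the reactant end of the path and H5 with a charge of 0.24 e at the transition state. On the oxygen side you find O4 with a charge of -0.47 e at the reactant end of the path and O4 with a charge of -0.41 e at the transition state. On the carbon side you find C5 with a charge of -0.28 e at the reactant end of the path and C5 with a charge of -0.33 e at the transition state.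

So how high is the climb? Energies are given in electronic energy at ωB97M-V/def2-TZVP//B3LYP-D3(BJ)/def2-SVP in the gas phase and a barrier is counted from the reactant at its lowest located minimum, unless something else is named. The calculation gives a 14.5 kcal/mol barrier at ωB97M-V/def2-TZVP//B3LYP-D3(BJ)/def2-SVP in the gas phase, in electronic energy, above the reactant at its lowest located minimum. And where does the step end? It closes with a -21.2 kcal/mol reaction energy at ωB97M-V/def2-TZVP//B3LYP-D3(BJ)/def2-SVP in the gas phase, in electronic energy, between the reactant and the product, each at its lowest located minimum.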